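`CC[C@@H:2]1[C:9](=O)[C:8](OC)=[C:1]1OC`

Each reactant is a four-membered ring with a ketone group and two methoxy groups. C9 carries the ketone oxygen, C8 and C1 each carry a methoxy group, and C2 carries a hydrogen and the group that varies. In the ethyl member, `CC[C@@H:2]1[C:9](=O)[C:8](OC)=[C:1]1OC`, C2 bears an ethyl group. In the methoxycarbonyloxy member, `COC(=O)O[C@@H:2]1[C:9](=O)[C:8](OC)=[C:1]1OC`, C2 bears the oxygen of a methoxycarbonyloxy group. The varied group sits directly on a reacting atom.

Which bonds change? The step, drawn for the ethyl member, is `CC[C@@H:2]1[C:9](=O)[C:8](OC)=[C:1]1OC>>CC/[CH:2]=[C:1](\OC)[C:8](OC)=[C:9]=O`. C9-C2 breaks. C1-C2 rises to a double bond, C9-C8 rises to a double bond and C8-C1 drops to a single bond. The ring opens, and C9 becomes the central carbon of a ketene. The same bonds change in the methoxycarbonyloxy member.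

What should the change do to the barrier? The forecaster reasoned that the barrier would depend on how well the group on C2 could interact with the breaking bond. An ethyl group should offer only weak donation. Lone pairs on the carbonate oxygen should donate into the breaking C9-C2 bond during the outward rotation of C2. The forecaster expected this donation to stabilise the transition state. The forecaster thought the neighbouring carbonyl would weaken the donation but that the lone pairs should still dominate. The forecaster concluded that the methoxycarbonyloxy member would have the lower barrier and that a clear gap would separate the two.

Barriers are counted from the minimum at the reactant end of the path; unless something else is named they are given in electronic energy, in the gas phase, at ωB97M-V/def2-TZVP//B3LYP-D3(BJ)/def2-SVP. The blind forecast that the methoxycarbonyloxy member would have the lower barrier holds: the barrier in electronic energy above the minimum at the reactant end of the path at ωB97M-V/def2-TZVP//B3LYP-D3(BJ)/def2-SVP in the gas phase for the ethyl member, 31.1 kcal/mol, is higher than that for the methoxycarbonyloxy member, 29.9 kcal/mol. On the size of the gap, the blind forecast of 4.0 kcal/mol for the gap by which the methoxycarbonyloxy member would lie below the other, both barriers taken in electronic energy above the minimum at the reactant end of the path at ωB97M-V/def2-TZVP//B3LYP-D3(BJ)/def2-SVP in the gas phase, came out 2.8 kcal/mol too large. Set member against member, the barrier in electronic energy above the minimum at the reactant end of the path at ωB97M-V/def2-TZVP//B3LYP-D3(BJ)/def2-SVP in the gas phase of the ethyl member lies 1.2 kcal/mol above that of the methoxycarbonyloxy member.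

What does each transition state look like? By bond order is meant the Wiberg bond order in the IAO basis, by charge the IAO charge, at B3LYP-D3(BJ)/def2-SVP. C9-C2 ends at the carbon that carries the varied group, and its length comes up for inspection here. C9-C2 at the transition state of the methoxycarbonyloxy member, 2.23 Å, and that bond at the transition state of the ethyl member, 2.24 Å, are about the same. Along the path, the transition state is late in both members.

How is charge shared across the breaking bond? At the varied end, the charge on C2 at the transition state of the ethyl member, -0.22 e, is more negative than that at the transition state of the methoxycarbonyloxy member, -0.10 e. The charges at the other end of the breaking bond are 0.35 e on C9 at the transition state of the methoxycarbonyloxy member and 0.33 e on C9 at the transition state of the ethyl member.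

Where does each path end? The reaction energy in electronic energy between the minima at the two ends of the path at ωB97M-V/def2-TZVP//B3LYP-D3(BJ)/def2-SVP in the gas phase for the ethyl member, 19.9 kcal/mol, is higher than that for the methoxycarbonyloxy member, 18.3 kcal/mol.

How far do the barriers hang on the method? The calculation also comes to a barrier for the ethyl member of 27.3 kcal/mol in electronic energy above the minimum at the reactant end of the path at B3LYP-D3(BJ)/def2-SVP in the gas phase. Beside it stands a barrier for the methoxycarbonyloxy member of 25.4 kcal/mol in electronic energy above the minimum at the reactant end of the path at B3LYP-D3(BJ)/def2-SVP in the gas phase.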